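Student: What happens in this step, and how high is the climb?

Tutor: Let us start with the drawing and read it slowly: `C[C:8](=[S:5])[O:6][c:7]1cccc(-c2ccc(Cl)cc2)c1>>C[C:8]([S:5][c:7]1cccc(-c2ccc(Cl)cc2)c1)=[O:6]`. On the left, C8 carries a methyl group, a double bond to S5 and a single bond to O6. O6 in turn sits on C7, a carbon of a benzene ring. That ring bears a second ring at the position meta to C7, a phenyl ring with a chlorine atom para to the link between the two rings. On the right, C8 still carries its methyl group, but now O6 is the atom joined to C8 by a double bond, and S5 is the one joined to C8 by a single bond and to C7 as well. Both sides hold the same atoms, so the two structures are isomers. The methyl group and the chlorine-bearing ring are drawn alike on both sides.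

The step drawn here, read from left to right, is a 1,3 shift of an aryl group from oxygen to sulfur in O-aryl thiono compounds.

Now read off the bonds at C7. C7-S5 forms and C7-O6 breaks. Around C8, the drawing shows O6-C8 rising to a double bond and C8-S5 dropping to a single bond.

To walk along the path we need two conventions. Unless something else is named, an energy here is an electronic energy at B3LYP-D3(BJ)/def2-SVP in the gas phase and a barrier is counted from the minimum at the reactant end of the path. Also, by bond order is meant the Wiberg bond order in the IAO basis.

Take C7 now, and look at its distances to S5 and O6. 3% of the way along the stretch of the path in which the bonds change, the electronic energy at B3LYP-D3(BJ)/def2-SVP in the gas phase lies 16.4 kcal/mol above the minimum at the reactant end of the path; C7-S5 measures 2.59 Å (bond order 0.06), C7-O6 measures 1.46 Å (0.90).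

Where does the transition state lie? The transition state is reached at 50% of the stretch of the path in which the bonds change.

And by bond order, where does it stand? At the transition state the two forming and breaking bonds stand, on average, at 54% of their change in bond order; under 40% counts as early and over 60% as late, so it is central; the per cent of the stretch measures something else, the place on the way. The path has a single stage.

How high is that transition state? The climb to it comes out as a barrier of 41.9 kcal/mol at B3LYP-D3(BJ)/def2-SVP in the gas phase, in electronic energy, above the minimum at the reactant end of the path. Beside it stands a barrier of 43.7 kcal/mol at ωB97M-V/def2-TZVP//B3LYP-D3(BJ)/def2-SVP in the gas phase, in electronic energy, above the minimum at the reactant end of the path.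

Return now to C7, with S5 and O6 as the two atoms to watch. 76% of the way along the stretch of the path in which the bonds change, the electronic energy at B3LYP-D3(BJ)/def2-SVP in the gas phase lies 30.1 kcal/mol above the minimum at the reactant end of the path; C7-S5 measures 2.12 Å (bond order 0.85), C7-O6 measures 2.12 Å (0.11). At 76% of that stretch the path is not yet at its end: the energy there lies 40.6 kcal/mol above the minimum at the product end of the path. The step as a whole carries a reaction energy of -10.5 kcal/mol at B3LYP-D3(BJ)/def2-SVP in the gas phase, in electronic energy, between the minima at the two ends of the path.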